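Which groups sit on or next to the reacting atoms in `C[C:3]1=[CH:2][CH2:9][C:6](c2ccccc2Cl)=[CH:5][CH2:1]1>>C[c:3]1[cH:2][cH:9][c:6](-c2ccccc2Cl)[cH:5][cH:1]1.[H][H]`? The step drawn here, read from left to right, is a loss of dihydrogen from a cyclohexa-1,4-diene to an arene. You have two reacting carbons, C9 and C1, the two methylene carbons of the ring, with H9 on C9 and H1 on C1. What stands next to them? C9 has C2, a ring carbon with one hydrogen, on one side and C6 on the other; C6 bears a phenyl ring with chlorine on the carbon next to its point of attachment. C1 has C5, again with one hydrogen, on one side and C3 on the other; C3 bears a methyl group. The double bonds of the diene are C2-C3 and C5-C6. And the other side of the reaction? You get two molecules: `C[c:3]1[cH:2][cH:9][c:6](-c2ccccc2Cl)[cH:5][cH:1]1`, a benzene ring with the methyl group on C3 and the chlorophenyl group on C6, opposite one another across the ring, and dihydrogen, `[H][H]`. Which bonds are gone? H9-C9 and C1-H1 break. Which bond is new? H9-H1 forms. In the ring, C9-C2, C9-C6, C3-C1 and C1-C5 gain double-bond character. Each reaction energy is taken between the separate, relaxed molecules of the two sides; the energies are electronic, in the gas phase; one set of geometries, optimised at B3LYP-D3(BJ)/def2-SVP, serves both levels. The reaction energy of this step is -1.4 kcal/mol at B3LYP/def2-SVP, -0.1 kcal/mol at B3LYP-D3(BJ)/def2-SVP; the shift is +1.3 kcal/mol. Over 117 counted steps of this class, the shift has its median at +1.3 kcal/mol; +1.2 kcal/mol to +1.9 kcal/mol holds eight of ten; this step, one of those counted, lies inside that span. As to a further step of the class, the estimate of the reaction energy at B3LYP-D3(BJ)/def2-SVP is the value at B3LYP/def2-SVP plus 1.3 kcal/mol, with a margin of 0.6 kcal/mol, that span's farthest reach from its median; that margin is on the change of level alone. On this step -1.4 kcal/mol plus 1.3 kcal/mol gives -0.1 kcal/mol, which is the value computed at B3LYP-D3(BJ)/def2-SVP to the tenth.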